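I start with the bonds in `C[C:4]#[N+:9][CH-:10]/[C:5](C)=[C:6](/Cl)[CH3:8]>>C/[CH:4]=[N:9]/[CH:10]=[C:5](/C)[C:6](Cl)=[CH2:8]`: H8-C4 forms and H8-C8 breaks. As drawn, from left to right, this step is a [1,6] shift of hydrogen from a methyl group, cis to the dipole on the far carbon of the vinyl group, to the nitrile carbon of a C-vinyl nitrile ylide, giving a 2-azatriene. I trace the chain that joins the two ends: C8, C6, C5, C10, N9, C4. C8 is the methyl carbon on C6, and C6 also bears the chlorine. C5 bears a methyl group, and so does C4. In the reactant N9 carries the plus charge and C10 the minus charge. The product as drawn has no formal charges. The chain changes in the drawing as well: C8-C6 rises to a double bond, C6-C5 drops to a single bond, C5-C10 rises to a double bond, and N9-C4 drops from a triple to a double bond.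

So one hydrogen moves and the charges are gone. What does that cost? I need a set of structures to work from. The saddle point and the minima on both sides were optimised at B3LYP-D3(BJ)/def2-SVP, and every other level I use is a single point on those geometries. The level is B3LYP-D3(BJ)/def2-SVP in the gas phase, the energies are given in electronic energy and a barrier is counted from the reactant at its lowest located minimum, unless something else is named.

How high is the saddle point? The calculation finds a 12.5 kcal/mol barrier above the reactant at its lowest located minimum, in electronic energy at B3LYP-D3(BJ)/def2-SVP in the gas phase. And the end of the step? Next comes a reaction energy that comes to -19.2 kcal/mol between the reactant and the product, each at its lowest located minimum, in electronic energy at B3LYP-D3(BJ)/def2-SVP in the gas phase.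

That settles the geometry's own level. I keep the geometries as they are and open two questions. What do they give at PBE0-D3(BJ)/def2-SVP? What do they give at ωB97X-D/def2-SVP?

I take PBE0-D3(BJ)/def2-SVP now. For the saddle point I get an 11.0 kcal/mol barrier above the reactant at its lowest located minimum, in electronic energy at PBE0-D3(BJ)/def2-SVP//B3LYP-D3(BJ)/def2-SVP in the gas phase. For the end of the step I get a reaction energy that comes to -18.9 kcal/mol between the reactant and the product, each at its lowest located minimum, in electronic energy at PBE0-D3(BJ)/def2-SVP//B3LYP-D3(BJ)/def2-SVP in the gas phase. In electronic energy in the gas phase, the change from B3LYP-D3(BJ)/def2-SVP to PBE0-D3(BJ)/def2-SVP//B3LYP-D3(BJ)/def2-SVP lowers the barrier, counted from the reactant at its lowest located minimum, by 1.5 kcal/mol.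

On to the remaining level, ωB97X-D/def2-SVP. The saddle point now carries a 12.9 kcal/mol barrier above the reactant at its lowest located minimum, in electronic energy at ωB97X-D/def2-SVP//B3LYP-D3(BJ)/def2-SVP in the gas phase. The end of the step comes out with a reaction energy that comes to -21.4 kcal/mol between the reactant and the product, each at its lowest located minimum, in electronic energy at ωB97X-D/def2-SVP//B3LYP-D3(BJ)/def2-SVP in the gas phase. In electronic energy in the gas phase, the change from B3LYP-D3(BJ)/def2-SVP to ωB97X-D/def2-SVP//B3LYP-D3(BJ)/def2-SVP moves the barrier, counted from the reactant at its lowest located minimum, by 0.4 kcal/mol: the two values count as about the same.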